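`FC(F)(F)c1cccc([C:4]#[C:5][CH2:9][S:7][CH:2]=[CH2:8])c1`

The ring in which the bonds change has six atoms at the saddle point, C4, C5, C9, S7, C2 and C8, and we read them off the step on the board: `FC(F)(F)c1cccc([C:4]#[C:5][CH2:9][S:7][CH:2]=[CH2:8])c1>>FC(F)(F)c1cccc([C:4]([CH2:8][CH:2]=[S:7])=[C:5]=[CH2:9])c1`. Let us walk along the left side. The aryl ring, with its trifluoromethyl group, carries the alkyne carbon C4. The other alkyne carbon, C5, holds the methylene carbon C9, and C9 is bonded to the sulfur S7. S7 also carries the vinyl group, made of C2 and its terminal methylene carbon C8. On the right side, C8 is bonded to C4 and the sulfur has parted from C9. So C8-C4 forms and S7-C9 breaks. C2-S7 rises to a double bond, C9-C5 rises to a double bond and C8-C2 drops to a single bond, while C5-C4, drawn triple on the left, is drawn double on the right. The step drawn here, read from left to right, is a propargyl Claisen-type [3,3]-sigmatropic rearrangement to an allene.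

We take the saddle point and the minima on both sides as optimised at B3LYP-D3(BJ)/def2-SVP, and every other level here is a single point on those geometries. So we put three questions on the board. What does each single-point level do to the barrier? How high is the saddle point at each level? And what does each level say of the energy between the two ends?

Our convention comes next: energies are given in electronic energy at B3LYP-D3(BJ)/def2-SVP in the gas phase and a barrier is counted from the reactant at its lowest located minimum, unless something else is named. We begin with the shifts. Going from B3LYP-D3(BJ)/def2-SVP to ωB97M-V/def2-TZVP//B3LYP-D3(BJ)/def2-SVP, in electronic energy in the gas phase, raises the barrier, counted from the reactant at its lowest located minimum, by 6.2 kcal/mol. Then we turn to the other single point, where going from B3LYP-D3(BJ)/def2-SVP to ωB97X-D/def2-SVP//B3LYP-D3(BJ)/def2-SVP, in electronic energy in the gas phase, raises the barrier, counted from the reactant at its lowest located minimum, by 5.8 kcal/mol.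

Now for the barriers themselves, in the same order. For this six-atom saddle point we start from a barrier of 23.0 kcal/mol in electronic energy above the reactant at its lowest located minimum at B3LYP-D3(BJ)/def2-SVP in the gas phase. Our next entry on the board is a barrier of 29.2 kcal/mol in electronic energy above the reactant at its lowest located minimum at ωB97M-V/def2-TZVP//B3LYP-D3(BJ)/def2-SVP in the gas phase. Beside it we write a barrier of 28.8 kcal/mol in electronic energy above the reactant at its lowest located minimum at ωB97X-D/def2-SVP//B3LYP-D3(BJ)/def2-SVP in the gas phase.

That leaves the two ends of the step, the alkyne on the left and the allene on the right. We write down a reaction energy that comes to -7.5 kcal/mol in electronic energy between the reactant and the product, each at its lowest located minimum at B3LYP-D3(BJ)/def2-SVP in the gas phase. The next line holds a reaction energy that comes to -4.4 kcal/mol in electronic energy between the reactant and the product, each at its lowest located minimum at ωB97M-V/def2-TZVP//B3LYP-D3(BJ)/def2-SVP in the gas phase. The board closes with a reaction energy that comes to -7.9 kcal/mol in electronic energy between the reactant and the product, each at its lowest located minimum at ωB97X-D/def2-SVP//B3LYP-D3(BJ)/def2-SVP in the gas phase.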